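In `C[N:7]1[CH:5]=[C:1](C2OCCO2)[C:9](=O)[C:3]1=[O:8]>>C/[N:7]=[CH:5]/[C:1](C1OCCO1)=[C:9]=O.[C-:3]#[O+:8]` two bonds have to break, N7-C3 and C3-C9, and no new bond is made between separate atoms. C3 sits in the five-membered ring between N7 and C9, and it carries O8. Cut both of its ring bonds and C3 leaves with O8 as carbon monoxide, so the ring opens to a chain. The atoms left behind have to rearrange their bonding: N7-C5 rises to a double bond, C1-C5 drops to a single bond, and C9-C1 rises to a double bond, while in the departing carbon monoxide C3-O8 rises to a triple bond. C9 keeps its own oxygen, C1 keeps the dioxolane ring, and N7 keeps its methyl group. As drawn, from left to right, this step is a loss of carbon monoxide from a pyrrole-2,3-dione to an imidoylketene.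

How high is the saddle point that takes this ring apart, and how much of that number hangs on the level of theory? And what does the whole change cost once the two product molecules are apart?

The saddle point and the minima on both sides were optimised at B3LYP-D3(BJ)/def2-SVP, and every other level here is a single point on those geometries. Here the level is B3LYP-D3(BJ)/def2-SVP in the gas phase, energies are told in electronic energy and a barrier is measured from the reactant at its lowest located minimum, save where something else is named.

Take the shifts one level at a time. The first swap leaves the basis set as it is: in electronic energy in the gas phase, the change from B3LYP-D3(BJ)/def2-SVP to B3LYP/def2-SVP//B3LYP-D3(BJ)/def2-SVP moves the barrier, counted from the reactant at its lowest located minimum, by 0.3 kcal/mol: the two values count as about the same. Next comes a change of basis set: in electronic energy in the gas phase, the change from B3LYP-D3(BJ)/def2-SVP to B3LYP-D3(BJ)/6-31G(d)//B3LYP-D3(BJ)/def2-SVP lowers the barrier, counted from the reactant at its lowest located minimum, by 2.6 kcal/mol. Then functional and basis set change at once: in electronic energy in the gas phase, the change from B3LYP-D3(BJ)/def2-SVP to M06-2X/6-311+G(d,p)//B3LYP-D3(BJ)/def2-SVP lowers the barrier, counted from the reactant at its lowest located minimum, by 2.0 kcal/mol. Back on the original basis set, with another functional: in electronic energy in the gas phase, the change from B3LYP-D3(BJ)/def2-SVP to PBE0-D3(BJ)/def2-SVP//B3LYP-D3(BJ)/def2-SVP raises the barrier, counted from the reactant at its lowest located minimum, by 7.4 kcal/mol. One further functional on that same basis set remains: in electronic energy in the gas phase, the change from B3LYP-D3(BJ)/def2-SVP to ωB97X-D/def2-SVP//B3LYP-D3(BJ)/def2-SVP raises the barrier, counted from the reactant at its lowest located minimum, by 6.6 kcal/mol.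

For the opening of this ring and the departure of C3 with O8, the barrier in electronic energy above the reactant at its lowest located minimum in the gas phase, always with the saddle point and the minima on both sides as optimised at B3LYP-D3(BJ)/def2-SVP, comes to 44.6 kcal/mol at B3LYP-D3(BJ)/def2-SVP, 44.9 kcal/mol at B3LYP/def2-SVP, 42.0 kcal/mol at B3LYP-D3(BJ)/6-31G(d), 42.6 kcal/mol at M06-2X/6-311+G(d,p), 52.0 kcal/mol at PBE0-D3(BJ)/def2-SVP and 51.2 kcal/mol at ωB97X-D/def2-SVP.

Now the cost of the whole change, with the two products apart. The calculation starts from a 38.4 kcal/mol reaction energy at B3LYP-D3(BJ)/def2-SVP in the gas phase, in electronic energy, between the separate, relaxed molecules of the two sides. Beside it stands a 34.4 kcal/mol reaction energy at B3LYP/def2-SVP//B3LYP-D3(BJ)/def2-SVP in the gas phase, in electronic energy, between the separate, relaxed molecules of the two sides. Next comes a 36.1 kcal/mol reaction energy at B3LYP-D3(BJ)/6-31G(d)//B3LYP-D3(BJ)/def2-SVP in the gas phase, in electronic energy, between the separate, relaxed molecules of the two sides. After that stands a 28.5 kcal/mol reaction energy at M06-2X/6-311+G(d,p)//B3LYP-D3(BJ)/def2-SVP in the gas phase, in electronic energy, between the separate, relaxed molecules of the two sides. The list goes on with a 47.3 kcal/mol reaction energy at PBE0-D3(BJ)/def2-SVP//B3LYP-D3(BJ)/def2-SVP in the gas phase, in electronic energy, between the separate, relaxed molecules of the two sides. It closes with a 41.2 kcal/mol reaction energy at ωB97X-D/def2-SVP//B3LYP-D3(BJ)/def2-SVP in the gas phase, in electronic energy, between the separate, relaxed molecules of the two sides.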